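Let us start with what is drawn on the board. The dipole `FC(F)(F)[C:2]#[N+:1][O-:9]` is a chain of three reacting atoms, C2, N1 and O9, with a formal positive charge on N1 and a formal negative charge on O9. A trifluoromethyl group sits on C2, and O9 carries no substituent at all. The partner `C[C:8]1=[CH:6]C1` is a ring of three carbons with one double bond, C6-C8. A methyl group sits on C8, while C6 has only a hydrogen. The two ends of the alkene are therefore different, and so are the two ends of the dipole.

That gives us a fork. On the methyl-bearing carbon at oxygen path, C2-C6 forms and O9-C8 forms, and we arrive at `C[C@:8]12C[C@H:6]1[C:2](C(F)(F)F)=[N:1][O:9]2`. On the methyl-bearing carbon at carbon path, C2-C8 forms and O9-C6 forms, and we arrive at `C[C@]12C[C@H]1ON=C2C(F)(F)F`. In either orientation the reacting atoms form a ring of five atoms at the transition state, and the small carbon ring stays intact beside it.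

What would one say from the structures alone? The forecaster reasoned that the trifluoromethyl group should make the dipole the electron-seeking partner. It reasoned that the methyl group should push the filled orbital of the double bond toward the unsubstituted carbon, and that the carbon end of the dipole should find its strongest match there. The forecaster argued that the trifluoromethyl and methyl groups would get in each other's way if their two carbons had to bond, while the small oxygen end should tolerate the substituted carbon. The forecaster thought that any positive character left on the alkene would sit best on the methyl-bearing carbon. The forecaster expected that the path with the methyl-bearing carbon at oxygen would have the smaller barrier, by a gap it judged clear though limited by the small methyl group and the reactive alkene.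

Before any energy goes on the board, our convention: barriers are counted from the separated molecules; unless something else is named they are given in electronic energy, in the gas phase, at ωB97M-V/def2-TZVP//B3LYP-D3(BJ)/def2-SVP. On the question of which barrier sits where, the blind forecast that the methyl-bearing carbon at oxygen path would have the lower barrier holds: the barrier in electronic energy above the separated molecules at ωB97M-V/def2-TZVP//B3LYP-D3(BJ)/def2-SVP in the gas phase on the methyl-bearing carbon at carbon path, 10.1 kcal/mol, is higher than that on the methyl-bearing carbon at oxygen path, 8.3 kcal/mol. As to its size, the blind forecast of 2.5 kcal/mol for the gap by which the methyl-bearing carbon at oxygen path would lie below the other, both barriers taken in electronic energy above the separated molecules at ωB97M-V/def2-TZVP//B3LYP-D3(BJ)/def2-SVP in the gas phase, came out 0.7 kcal/mol too large, which counts as a hit.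

Now we follow each path to its saddle point. The optimised structure has C2-C6 at 2.27 Å and O9-C8 at 2.61 Å at the transition state of the methyl-bearing carbon at oxygen path. To say how far these bonds have come we need a measure, and the bond orders are of Wiberg's kind, in the IAO basis, at B3LYP-D3(BJ)/def2-SVP. By that measure C2-C6 stands at 22% of its change in bond order at the transition state of the methyl-bearing carbon at oxygen path, and O9-C8 stands at 14% of its change in bond order.

We turn to the other orientation. Here we find C2-C8 at 2.31 Å and O9-C6 at 2.47 Å at the transition state of the methyl-bearing carbon at carbon path. In bond-order terms C2-C8 stands at 22% of its change in bond order, and O9-C6 stands at 17% of its change in bond order. On the position along the path, the transition state is early in both paths.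

What about the product side? In the calculation, the reaction energy in electronic energy between the separate, relaxed molecules of the two sides at ωB97M-V/def2-TZVP//B3LYP-D3(BJ)/def2-SVP in the gas phase on the methyl-bearing carbon at oxygen path, -82.0 kcal/mol, is lower than that on the methyl-bearing carbon at carbon path, -79.8 kcal/mol.

Does the geometry's own level order the two barriers the same way? There, the barrier in electronic energy above the separated molecules at B3LYP-D3(BJ)/def2-SVP in the gas phase on the methyl-bearing carbon at carbon path, 5.6 kcal/mol, is higher than that on the methyl-bearing carbon at oxygen path, 3.8 kcal/mol.

So we can write the verdict at the bottom of the board. From the common zero, the barrier in electronic energy above the separated molecules at ωB97M-V/def2-TZVP//B3LYP-D3(BJ)/def2-SVP in the gas phase of the methyl-bearing carbon at carbon path lies 1.8 kcal/mol above that of the methyl-bearing carbon at oxygen path. In the calculation's terms, the methyl-bearing carbon at oxygen path is favoured over the methyl-bearing carbon at carbon path, of the paths computed.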